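Two bonds have to be made in `[N-:5]=[N+:7]=[O:9].CCCC[C:6]#[CH:2]>>CCCC[c:6]1[o:9][n:7][n:5][cH:2]1`: O9-C6 and N5-C2. No bond is drawn as cut outright: O9-N7, N7-N5 and C6-C2 stay as links of the product. On the left, N5, N7 and O9 form a chain of three atoms, with a formal negative charge on N5 and a formal positive charge on N7; the product carries no formal charges. O9 has to reach C6, the alkyne carbon that bears the butyl chain, and N5 has to reach C2, the alkyne carbon that bears hydrogen. C6 and C2 are joined to each other, so a ring of five atoms closes in the product: C6, O9, N7, N5 and C2.

The step drawn here, read from left to right, is a 1,3-dipolar cycloaddition of nitrous oxide to an alkyne.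

The saddle point and the minima on both sides were optimised at B3LYP-D3(BJ)/def2-SVP, and every other level named below is a single point on those structures. At the saddle point the reacting atoms form a ring of five atoms. How high is the barrier to reach it, and how far does that number differ from level to level? What reaction energy goes with each level?

One convention comes ahead of the energies: here the level is B3LYP-D3(BJ)/def2-SVP in the gas phase, energies are told in electronic energy and a barrier is measured from the separated molecules, save where something else is named. The geometry's own level gives a 22.7 kcal/mol barrier at B3LYP-D3(BJ)/def2-SVP in the gas phase, in electronic energy, above the separated molecules. The series starts with a level that shares the geometry's basis set, and there the calculation gives a 23.0 kcal/mol barrier at PBE0-D3(BJ)/def2-SVP//B3LYP-D3(BJ)/def2-SVP in the gas phase, in electronic energy, above the separated molecules. The same functional with the next basis set of the series yields a 25.2 kcal/mol barrier at PBE0-D3(BJ)/def2-TZVP//B3LYP-D3(BJ)/def2-SVP in the gas phase, in electronic energy, above the separated molecules. A third functional enters, and with it a third basis set, for a 28.4 kcal/mol barrier at M06-2X/6-311+G(d,p)//B3LYP-D3(BJ)/def2-SVP in the gas phase, in electronic energy, above the separated molecules. A fourth functional is paired with that same basis set, which yields a 28.1 kcal/mol barrier at ωB97X-D/6-311+G(d,p)//B3LYP-D3(BJ)/def2-SVP in the gas phase, in electronic energy, above the separated molecules. Paired with the basis set of the second single point, it yields a 30.4 kcal/mol barrier at ωB97X-D/def2-TZVP//B3LYP-D3(BJ)/def2-SVP in the gas phase, in electronic energy, above the separated molecules.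

The other end of the step is the ring itself, taken in the same order of levels. The geometry's own level has a -46.4 kcal/mol reaction energy at B3LYP-D3(BJ)/def2-SVP in the gas phase, in electronic energy, between the separate, relaxed molecules of the two sides. The single point that shares its basis set has a -52.3 kcal/mol reaction energy at PBE0-D3(BJ)/def2-SVP//B3LYP-D3(BJ)/def2-SVP in the gas phase, in electronic energy, between the separate, relaxed molecules of the two sides. The next basis set brings a -48.8 kcal/mol reaction energy at PBE0-D3(BJ)/def2-TZVP//B3LYP-D3(BJ)/def2-SVP in the gas phase, in electronic energy, between the separate, relaxed molecules of the two sides. The third functional brings a -46.2 kcal/mol reaction energy at M06-2X/6-311+G(d,p)//B3LYP-D3(BJ)/def2-SVP in the gas phase, in electronic energy, between the separate, relaxed molecules of the two sides. For the fourth functional there are two values, a -46.1 kcal/mol reaction energy at ωB97X-D/6-311+G(d,p)//B3LYP-D3(BJ)/def2-SVP in the gas phase, in electronic energy, between the separate, relaxed molecules of the two sides and a -44.4 kcal/mol reaction energy at ωB97X-D/def2-TZVP//B3LYP-D3(BJ)/def2-SVP in the gas phase, in electronic energy, between the separate, relaxed molecules of the two sides.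

What remains is the distance of each barrier from the value at the geometry's own level, again in the same order. For the level that shares the basis set, from B3LYP-D3(BJ)/def2-SVP to PBE0-D3(BJ)/def2-SVP//B3LYP-D3(BJ)/def2-SVP the barrier, counted from the separated molecules, moves by 0.3 kcal/mol: the two values count as about the same; both barriers are in electronic energy in the gas phase. Keeping that functional and taking the next basis set, from B3LYP-D3(BJ)/def2-SVP to PBE0-D3(BJ)/def2-TZVP//B3LYP-D3(BJ)/def2-SVP the barrier, counted from the separated molecules, rises by 2.5 kcal/mol; both barriers are in electronic energy in the gas phase. For the third functional, from B3LYP-D3(BJ)/def2-SVP to M06-2X/6-311+G(d,p)//B3LYP-D3(BJ)/def2-SVP the barrier, counted from the separated molecules, rises by 5.7 kcal/mol; both barriers are in electronic energy in the gas phase. The fourth functional has two entries, and with the basis set of the third, from B3LYP-D3(BJ)/def2-SVP to ωB97X-D/6-311+G(d,p)//B3LYP-D3(BJ)/def2-SVP the barrier, counted from the separated molecules, rises by 5.4 kcal/mol; both barriers are in electronic energy in the gas phase. With the basis set of the second single point, from B3LYP-D3(BJ)/def2-SVP to ωB97X-D/def2-TZVP//B3LYP-D3(BJ)/def2-SVP the barrier, counted from the separated molecules, rises by 7.7 kcal/mol; both barriers are in electronic energy in the gas phase.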